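A: Given `C1CC1[C@@H:6]1O[CH2:5][CH:4]=[CH:3]1>>C1CC1[c:6]1o[cH:5][cH:4][cH:3]1.[H][H]`, which bonds have to be made and which have to be broken?

B: H6-H5 has to be made, and H6-C6 and C5-H5 have to be broken. As drawn, from left to right, this step is a loss of dihydrogen from a five-membered ring (a 1,4-elimination across the ring). The reactant is a dihydrofuran, a five-membered ring of four carbons and one oxygen. Its one double bond is C3-C4. The product side holds two molecules: a furan bearing a cyclopropyl group at C6, and dihydrogen, whose two atoms are H6 and H5. In the reactant, C6 carries the cyclopropyl group as well as H6, and it is a stereocentre as drawn; in the furan it bears no hydrogen and is no stereocentre. C5 is a methylene carbon, with H5 and one unnamed hydrogen; in the furan that unnamed hydrogen is the one it bears. C6-C3 rises to a double bond, and C4-C5 rises to a double bond. C3-C4 drops to a single bond.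

Everything here is at B3LYP-D3(BJ)/def2-SVP in the gas phase, the geometries and harmonic frequencies too; each reaction energy is the difference between the separate, relaxed molecules of the two sides: what the product side has, less what the reactant side has; throughout this class one molecule becomes two. A correction of -7.9 kcal/mol leads from this step's reaction energy of 12.0 kcal/mol in electronic energy to 4.1 kcal/mol with zero-point energy. The correction is a change in zero-point energy, the energy that every vibration keeps even at absolute zero: one molecule ends as two, so some vibrations have turned into free motion, and the product side holds less zero-point energy. For the 8,144 computed steps of whatever class in which one molecule becomes two, the largest with 24 non-hydrogen atoms, -3.8 kcal/mol is the median correction, and from -5.0 kcal/mol to -2.4 kcal/mol lie four in five; for any such step of a class not counted here: take 3.8 kcal/mol off its electronic reaction energy; margin 1.4 kcal/mol. Within the class, over 210 counted steps, the correction has its median at -7.7 kcal/mol; -8.9 kcal/mol to -7.6 kcal/mol holds four of five; the step told here stands inside that range. To estimate the reaction energy with zero-point energy of a further step of this class, take 7.7 kcal/mol off its electronic reaction energy and allow 1.2 kcal/mol, as far as that range reaches from the median; a margin here is on the correction alone, not on the reaction energy's own accuracy. This step by the coarser rule: 8.2 kcal/mol, against 4.1 kcal/mol from the calculation, a gap of 4.1 kcal/mol, outside that rule's margin of 1.4 kcal/mol. The class's rule, worked likewise: 12.0 kcal/mol less 7.7 kcal/mol gives 4.3 kcal/mol, 0.2 kcal/mol from the computed 4.1 kcal/mol, inside the class's margin of 1.2 kcal/mol; of the two the class's rule lands nearer.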